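The open-chain reactant `C/[N:1]=[C:9](C)/[C:6](C)=[CH:3]/O` carries a methyl group on N1, a methyl group on each of C9 and C6, and a hydroxyl group together with one hydrogen on C3. As drawn, N1 is doubly bonded to C9, C9 is singly bonded to C6, and C6 is doubly bonded to C3, so the four reacting atoms make up a chain with N1 and C3 at its ends. With labels the step reads `C/[N:1]=[C:9](C)/[C:6](C)=[CH:3]/O>>C[N:1]1[C:9](C)=[C:6](C)[C@H:3]1O`.

In the product `C[C:6]1=[C:9](C)[N:1](C)[C@@H:3]1O` the two ends are joined. The bond C3-N1 forms. C9-N1 drops to a single bond, C9-C6 rises to a double bond, and C6-C3 drops to a single bond. At the saddle point the reacting atoms form a ring of four atoms, and C3, which keeps its hydroxyl group, becomes a stereocentre in the product.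

The saddle point and the minima on both sides of it were optimised at B3LYP-D3(BJ)/def2-SVP in the gas phase; every other level enters as a single point on those geometries. Two things are then open. How high is the barrier to this ring closure at the geometry's own level? By how much does that number move when the two other functionals, each with the triple-zeta basis, are applied to the same structures?

A convention comes before any energy: barriers are counted from the minimum at the reactant end of the path; unless something else is named they are given in electronic energy, in the gas phase, at B3LYP-D3(BJ)/def2-SVP.

For the closure of the chain, the calculation gives a barrier of 34.4 kcal/mol in electronic energy above the minimum at the reactant end of the path at B3LYP-D3(BJ)/def2-SVP in the gas phase. Turning to the single points, the calculation gives a barrier of 36.5 kcal/mol in electronic energy above the minimum at the reactant end of the path at M06-2X/def2-TZVP//B3LYP-D3(BJ)/def2-SVP in the gas phase. The remaining functional yields a barrier of 34.9 kcal/mol in electronic energy above the minimum at the reactant end of the path at ωB97M-V/def2-TZVP//B3LYP-D3(BJ)/def2-SVP in the gas phase.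

The energy of the four-membered product relative to the open chain is a separate matter. Here the calculation gives a reaction energy of 14.9 kcal/mol in electronic energy between the minima at the two ends of the path at B3LYP-D3(BJ)/def2-SVP in the gas phase. The next single point gives a reaction energy of 12.8 kcal/mol in electronic energy between the minima at the two ends of the path at M06-2X/def2-TZVP//B3LYP-D3(BJ)/def2-SVP in the gas phase. The last one gives a reaction energy of 11.8 kcal/mol in electronic energy between the minima at the two ends of the path at ωB97M-V/def2-TZVP//B3LYP-D3(BJ)/def2-SVP in the gas phase.

What remains is the shift of the barrier against the geometry's own level, in the same order of levels. According to the calculation, going from B3LYP-D3(BJ)/def2-SVP to M06-2X/def2-TZVP//B3LYP-D3(BJ)/def2-SVP, in electronic energy in the gas phase, raises the barrier, counted from the minimum at the reactant end of the path, by 2.2 kcal/mol. For the other functional, going from B3LYP-D3(BJ)/def2-SVP to ωB97M-V/def2-TZVP//B3LYP-D3(BJ)/def2-SVP, in electronic energy in the gas phase, moves the barrier, counted from the minimum at the reactant end of the path, by 0.5 kcal/mol, which counts as about the same.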